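`CC[N+:1](=[CH2:2])[O-:7].COCC[C:9]#[CH:6]>>CC[N:1]1[CH2:2][CH:6]=[C:9](CCOC)[O:7]1`

`CC[N+:1](=[CH2:2])[O-:7].FC[C:9]#[CH:6]>>CC[N:1]1[CH2:2][CH:6]=[C:9](CF)[O:7]1`

Taken from left to right as drawn, the one reaction is a 1,3-dipolar cycloaddition of a nitrone to an alkyne and so is the other.

One change between the two structures: the methylene carbon attached to C9 carries a methoxymethyl group in the methoxymethyl member and a fluoro group in the fluoro member. The rest of the drawing is shared, so one account covers both. Left-hand side: two separate molecules. One is the nitrone, with N1 double-bonded to C2, a formal plus charge on N1, a formal minus charge on O7 and an ethyl group on N1. The other is a terminal alkyne, with the triple bond C6-C9, a hydrogen on C6 and the side chain on C9. Right-hand side: one neutral molecule, a five-membered ring running N1, C2, C6, C9, O7. Two bonds form, C2-C6 and O7-C9. C2-N1 drops to a single bond. C6-C9 is a double bond here. No bond breaks, and the formal charges on N1 and O7 are gone. The changed group stands on neither C6 nor C9. On both sides it sits on the methylene next to C9, two bonds away from C9, and on the right-hand side that methylene lies outside the ring.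

What is compared throughout is the electronic reaction energy at B3LYP-D3(BJ)/def2-SVP; which member has the lower, that is the more negative, reaction energy is said only for differences above 1.0 kcal/mol; a reaction energy is, for both members, the difference between the separate, relaxed molecules of the two sides, left-hand side subtracted from right-hand side; structures are not part of the comparison: reactants and products are the gas-phase ones in both media.

The methoxymethyl member has a reaction energy of -50.8 kcal/mol in the gas phase, the fluoro member one of -52.6 kcal/mol; the fluoro member's reaction energy is the lower of the two, by 1.8 kcal/mol.

In a conductor-like polarizable continuum model of toluene, -48.5 kcal/mol is computed as the reaction energy of the methoxymethyl member, -49.5 kcal/mol as that of the fluoro member; the two differ by 1.0 kcal/mol: too close to call.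

The difference, the fluoro member's reaction energy less the methoxymethyl member's, is what a formal exchange would cost or give: the fluoro member's reaction forwards together with the methoxymethyl member's backwards.

The shifts from the gas phase to the conductor-like model of toluene are +2.3 kcal/mol (the methoxymethyl member) and +3.1 kcal/mol (the fluoro member); that takes the difference from -1.8 kcal/mol to -1.0 kcal/mol: a change of 0.8 kcal/mol.

For 301 pairs from 307 reactions of the class, one reaction energy shifts by 2.9 kcal/mol and a pair's difference by 0.2 kcal/mol (median sizes); in eight pairs out of ten the difference changes by 0.5 kcal/mol at most; of 193 pairs with a lower member in the gas phase, that member is still the lower in the conductor-like model of toluene in 183, the other one in none, and the call is too close in 10; that count includes this pair.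

Given a further pair from this class, the difference in the gas phase serves as the estimate in the conductor-like model of toluene, to within 0.5 kcal/mol eight times out of ten; in 183 of the 193 ranked pairs the lower member stays the same; the 0.2 kcal/mol of a difference compares with 2.9 kcal/mol for a reaction energy on its own: at least double; whether the continuum model is right in itself, these counts do not say.

This pair: a change of 0.8 kcal/mol in the difference, outside the 0.5 kcal/mol that covers eight pairs in ten; the fluoro member lies lower in the gas phase, while in the conductor-like model of toluene no lower member can be named.

How often such an estimate holds was counted on some computed cases of the class; for further cases it may hold less often.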